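Which bonds between the labelled atoms have to be made and broken in `C[C:3](=O)[C@:4]1(C)[CH:9]=[CH:8][C:6](c2ccc(Cl)cc2)=[CH:5]1>>C[C:3](=O)[C@H:9]1[C:4](C)=[CH:5][C:6](c2ccc(Cl)cc2)=[CH:8]1`, and what does the calculation give for the barrier of this step?

C3-C9 has to be made and C3-C4 has to be broken. The step drawn here, read from left to right, is a [1,5]-sigmatropic shift of an acyl group around a cyclopentadiene ring. Look at the reactant. Its five-membered carbon ring consists of C4, C9, C8, C6 and C5. C4 is the one saturated ring atom. Beyond its ring neighbours C9 and C5, it bears a methyl group and an acetyl group, attached through the carbonyl carbon C3. With four different groups around it, C4 is a stereocentre. C3 also carries the carbonyl oxygen and a methyl group of its own, and both stay on it in the product. The other four ring atoms make up the diene, with double bonds at C9-C8 and C6-C5. C9, C8 and C5 each bear one hydrogen, and C6 bears a phenyl ring with chlorine at the para position.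

C3-C4 breaks and C3-C9 forms, so C3 exchanges one ring carbon for the adjacent one. C9-C8 drops to a single bond, and so does C6-C5. C4-C5 rises to a double bond, and C8-C6 rises to a double bond.

In the product, the saturated ring atom and stereocentre is C9, which bears the acetyl group and one hydrogen. C4 now carries the methyl group as its one substituent and belongs to the new diene, whose double bonds are C4-C5 and C8-C6.

Geometries from B3LYP-D3(BJ)/def2-SVP; on them electronic energies in the gas phase, barriers from the reactant at its lowest located minimum. This step's barrier reads 18.7 kcal/mol at B3LYP/def2-SVP and 18.8 kcal/mol at B3LYP-D3(BJ)/def2-SVP, a move by +0.1 kcal/mol. The class's own record, 136 steps computed alike: a median move of +0.4 kcal/mol, eight of ten from -0.3 kcal/mol to +1.2 kcal/mol: this step lies inside that span. The class's median move, +0.4 kcal/mol, is small: what counts on a next step of this class computed alike is the allowance: the barrier at B3LYP/def2-SVP with the median added came within 0.8 kcal/mol of the barrier at B3LYP-D3(BJ)/def2-SVP in eight of ten or more of these steps. This step's own sum, 19.1 kcal/mol, misses its barrier at B3LYP-D3(BJ)/def2-SVP by 0.3 kcal/mol: within the allowance; with nothing added the two barriers lie 0.1 kcal/mol apart; this step is one of the 136 steps counted.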